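`C[Si](C)(C)C[C:3]([O:6][CH2:1][CH:4]=[CH2:7])=[CH2:9]`

Let us begin with what stays the same on the board. In both reactions one chain of six atoms runs from end to end: C9 doubly bonded to C3, then O6, then C1, then C4 doubly bonded to C7. Here it is with one of the two groups in place: `C[Si](C)(C)C[C:3]([O:6][CH2:1][CH:4]=[CH2:7])=[CH2:9]>>C[Si](C)(C)C[C:3](=[O:6])[CH2:9][CH2:7][CH:4]=[CH2:1]`. And here it is with the other: `O=[N+]([O-])c1ccc([C:3]([O:6][CH2:1][CH:4]=[CH2:7])=[CH2:9])cc1>>O=[N+]([O-])c1ccc([C:3](=[O:6])[CH2:9][CH2:7][CH:4]=[CH2:1])cc1`.

Reading across the arrow, C9-C7 forms and O6-C1 breaks. C3-O6 rises to a double bond and C1-C4 rises to a double bond, while C9-C3 drops to a single bond and C4-C7 drops to a single bond.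

The one change we make sits on C3: a (trimethylsilyl)methyl group in one member, a 4-nitrophenyl group in the other. C3 is bonded to C9, one end of the new bond, and to O6, one end of the bond that breaks. Each of those two bonds starts on a neighbour of C3, and the group stands right between them.

What does swapping one group for the other do to the barrier? Does the balance between the bond that forms and the bond that breaks move at the transition state? And where does each reaction end?

The setting, unless another is named: electronic energy, ωB97M-V/def2-TZVP//B3LYP-D3(BJ)/def2-SVP, the gas phase, with a barrier measured from the reactant at its lowest located minimum. We ask for the barrier, and in the calculation going from the 4-nitrophenyl member to the (trimethylsilyl)methyl member raises the barrier in electronic energy above the reactant at its lowest located minimum at ωB97M-V/def2-TZVP//B3LYP-D3(BJ)/def2-SVP in the gas phase by 2.2 kcal/mol, from 33.9 kcal/mol to 36.1 kcal/mol.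

Now we stand at each transition state in turn. The bond orders are of Wiberg's kind, in the IAO basis and the charges are IAO charges, at B3LYP-D3(BJ)/def2-SVP. The reacting atoms form a ring of six atoms there, and the calculation gives it a boat shape in each member.

The group stands on C3, and O6 is the neighbour of C3 that carries the breaking bond. We take O6-C1 and set it against C9-C7. Which of the two has come further in the 4-nitrophenyl member? At the transition state of the 4-nitrophenyl member, O6-C1 is further along than C9-C7. And in the (trimethylsilyl)methyl member, with the same two bonds on the board? At the transition state of the (trimethylsilyl)methyl member, C9-C7 is less advanced than O6-C1.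

Bond by bond, and charge by charge on the reacting atoms, we lay the two saddle points next to each other, and the two members are about the same in the share of its change in bond order that C9-C7 has made, the share of its change in bond order that O6-C1 has made, the charge on C9, the charge on O6, the charge on C1 and the charge on C7, all at the transition state. Where on the path do the two saddle points stand? The transition state is central in both members.

We trace each arrow through to its product, `C=CCCC(=O)C[Si](C)(C)C` on one side of the board and `C=CCCC(=O)c1ccc([N+](=O)[O-])cc1` on the other, and the calculation finds that the reaction energy in electronic energy between the reactant and the product, each at its lowest located minimum at ωB97M-V/def2-TZVP//B3LYP-D3(BJ)/def2-SVP in the gas phase for the (trimethylsilyl)methyl member, -22.1 kcal/mol, is lower than that for the 4-nitrophenyl member, -19.7 kcal/mol.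

We close on the barriers from the method that gave the geometries: the barrier in electronic energy above the reactant at its lowest located minimum at B3LYP-D3(BJ)/def2-SVP in the gas phase for the 4-nitrophenyl member, 27.9 kcal/mol, is lower than that for the (trimethylsilyl)methyl member, 30.6 kcal/mol.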